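The starting ether `N#Cc1ccc([C@@H:2]([O:6][CH:7]=[CH2:9])[CH:4]=[CH2:3])cc1` carries three groups on its stereocentre C2: a phenyl ring with a cyano group at the para position, the oxygen O6 of a vinyl ether, and a vinyl group made of C4 and C3. On the other side of O6 stand C7 and the terminal methylene C9. The six atoms C2, C4, C3, C9, C7 and O6 thus form a chain whose two ends, C3 and C9, are both terminal alkene carbons. When the chain folds, C9-C3 forms and O6-C2 breaks. In the same step C7-O6 rises to a double bond, and C2-C4 rises to a double bond. C9-C7 drops to a single bond, and C4-C3 drops to a single bond. The result is an aldehyde with a new alkene next to the aryl ring, as in `N#Cc1ccc([C@@H:2]([O:6][CH:7]=[CH2:9])[CH:4]=[CH2:3])cc1>>N#Cc1ccc(/[CH:2]=[CH:4]\[CH2:3][CH2:9][CH:7]=[O:6])cc1`.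

The bonds are the same in all four paths. The fork lies in the shape of the ring of six reacting atoms at the transition state, chair or boat, and in the geometry of the new alkene between C2 and C4. The Z-alkene product is `N#Cc1ccc(/C=C\CCC=O)cc1`, reached by the chair Z-alkene path and the boat Z-alkene path. The E-alkene product is `N#Cc1ccc(/C=C/CCC=O)cc1`, reached by the boat E-alkene path and the chair E-alkene path.

The forecaster reasoned that the aryl group on C2 would ease the loosening of the carbon-oxygen bond alike in all four paths. The difference between the paths should then come from ring shape and from the place of the aryl group. The forecaster argued that a chair ring would be staggered and a boat ring would carry eclipsing along the forming and breaking bonds, so both chairs should lie below both boats. Within the chairs, the forecaster pictured the aryl group pseudo-equatorial for the E-alkene and pseudo-axial for the Z-alkene, so the chair E-alkene path should come below the chair Z-alkene path. For the boats the forecaster mistakenly assumed an inverted relation, with the Z-alkene expected from the open site and the E-alkene expected from a flagpole-like site; in a boat, as in a chair, the open pseudo-equatorial site gives the E-alkene and the pseudo-axial site the Z-alkene. On the forecaster's assumption, the boat E-alkene path should come above the boat Z-alkene path.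

For what follows, energies are given in electronic energy at ωB97M-V/def2-TZVP//B3LYP-D3(BJ)/def2-SVP in the gas phase, unless something else is named, and a barrier is counted from the reactant at its lowest located minimum. As to the order of the four barriers, the blind forecast that the barriers would rise in the order the chair E-alkene path, the chair Z-alkene path, the boat Z-alkene path and the boat E-alkene path does not hold: in rising order of the barrier in electronic energy above the reactant at its lowest located minimum at ωB97M-V/def2-TZVP//B3LYP-D3(BJ)/def2-SVP in the gas phase: the chair E-alkene path, 30.5 kcal/mol; the chair Z-alkene path, 32.0 kcal/mol; the boat E-alkene path, 35.5 kcal/mol; the boat Z-alkene path, 36.8 kcal/mol. Among the two chairs, the barrier in electronic energy above the reactant at its lowest located minimum at ωB97M-V/def2-TZVP//B3LYP-D3(BJ)/def2-SVP in the gas phase of the chair Z-alkene path lies 1.5 kcal/mol above that of the chair E-alkene path. In the verdict of the calculation, the chair E-alkene path is favoured over the chair Z-alkene path, of the paths computed. Changing the ring shape while keeping the E-alkene gives another gap: the barrier in electronic energy above the reactant at its lowest located minimum at ωB97M-V/def2-TZVP//B3LYP-D3(BJ)/def2-SVP in the gas phase of the boat E-alkene path lies 5.0 kcal/mol above that of the chair E-alkene path. The four paths span a range of 6.3 kcal/mol between the lowest and the highest value of the barrier in electronic energy above the reactant at its lowest located minimum at ωB97M-V/def2-TZVP//B3LYP-D3(BJ)/def2-SVP in the gas phase in the series.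

What do the transition states look like? Throughout, by bond order is meant the Wiberg bond order in the IAO basis, by charge the IAO charge, at B3LYP-D3(BJ)/def2-SVP. On the position along the path, the transition state is central in all four paths. In the chair Z-alkene path the two forming and breaking bonds have made 42% of their change in bond order on average at the transition state of the chair Z-alkene path, and at the transition state of the chair Z-alkene path, O6-C2 is further along than C9-C3. In the boat E-alkene path the two forming and breaking bonds have made 41% of their change in bond order on average at the transition state of the boat E-alkene path, and at the transition state of the boat E-alkene path, O6-C2 is further along than C9-C3. In the boat Z-alkene path the two forming and breaking bonds have made 43% of their change in bond order on average at the transition state of the boat Z-alkene path, and O6-C2 is further along than C9-C3 at the transition state of the boat Z-alkene path. In the chair E-alkene path the two forming and breaking bonds have made 40% of their change in bond order on average at the transition state of the chair E-alkene path, and at the transition state of the chair E-alkene path, O6-C2 is further along than C9-C3. How evenly the six bonds change is given by a further index: the calculation finds a synchronicity of 0.66 at the transition state of the chair Z-alkene path, a synchronicity of 0.50 at the transition state of the boat E-alkene path and a synchronicity of 0.59 at the transition state of the boat Z-alkene path. The fourth saddle point has a synchronicity of 0.61 at the transition state of the chair E-alkene path. The oxygen that leaves C2 bears -0.43 e on O6 at the transition state of the chair Z-alkene path and -0.44 e on O6 at the transition state of the boat E-alkene path.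

The two products differ only in alkene geometry, and their energies are, in rising order of the reaction energy in electronic energy between the separate, relaxed molecules of the two sides at ωB97M-V/def2-TZVP//B3LYP-D3(BJ)/def2-SVP in the gas phase: the boat E-alkene path, -20.3 kcal/mol, and the chair E-alkene path, -20.3 kcal/mol, about the same; the boat Z-alkene path, -18.0 kcal/mol, and the chair Z-alkene path, -18.0 kcal/mol, about the same. Does the reaction energy go along with the barrier here? Among the four paths, in three of the four pairs that differ in both, the lower barrier in electronic energy above the reactant at its lowest located minimum at ωB97M-V/def2-TZVP//B3LYP-D3(BJ)/def2-SVP in the gas phase goes with the lower reaction energy between the separate, relaxed molecules of the two sides, in the other one with the higher; in two further pairs the barrier differs though the reaction energy does not.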